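Could you take me through what happens to the bonds when this azide meets that ring alkene?

Gladly. At the reactant end of the path every bond is still as drawn on the left of this scheme: `FC(F)(F)c1ccc([N:9]=[N+:4]=[N-:2])cc1.O=C1OC(=O)[CH:6]=[CH:8]1>>O=C1OC(=O)[C@H:6]2[N:2]=[N:4][N:9](c3ccc(C(F)(F)F)cc3)[C@@H:8]12`. Read the left side with care. The azide is a chain of three nitrogens, N9, N4 and N2, with N9 bonded to a benzene ring. The central atom N4 carries the formal positive charge and the terminal atom N2 the formal negative one. Across the benzene ring from N9 stands the trifluoromethyl group. The second partner is a five-membered ring of four carbons and one oxygen, and both carbons next to that oxygen are carbonyl carbons. The remaining two ring carbons, C6 and C8, share the double bond and carry one hydrogen each.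

Now the right side. Two bonds form, N9-C8 and N2-C6, and the atoms N9, N4, N2, C6 and C8 make up a new ring. In the drawing, C6-C8 drops to a single bond, and so does N9-N4. The new ring shares C6-C8 with the old one, and the aryl group stays on N9.

As drawn, from left to right, this step is a 1,3-dipolar cycloaddition of an azide to an alkene.

We need two conventions for the walk along the path. Unless something else is named, barriers are counted from the complex of the two partners and given in electronic energy, in the gas phase, at B3LYP-D3(BJ)/def2-SVP. The bond orders are of Wiberg's kind, in the IAO basis.

Now take the path itself, and look at the gaps between N9 and C8 and between N2 and C6. 2% into the stretch of the path in which the bonds change, the electronic energy at B3LYP-D3(BJ)/def2-SVP in the gas phase stands at 6.7 kcal/mol above the complex of the two partners; N9-C8 is 2.51 Å long (bond order 0.06), N2-C6 is 2.67 Å long (0.05).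

Where does the transition state lie? The transition state is reached at 51% of the stretch of the path in which the bonds change.

Look again at N9-C8 and N2-C6. 50% into the stretch of the path in which the bonds change, the electronic energy at B3LYP-D3(BJ)/def2-SVP in the gas phase stands at 18.2 kcal/mol above the complex of the two partners; N9-C8 is 2.07 Å long (bond order 0.37), N2-C6 is 2.09 Å long (0.38).

How high is the barrier? The calculation gives an 18.2 kcal/mol barrier above the complex of the two partners, in electronic energy at B3LYP-D3(BJ)/def2-SVP in the gas phase. Beside it stands a 22.3 kcal/mol barrier above the complex of the two partners, in electronic energy at ωB97M-V/def2-TZVP//B3LYP-D3(BJ)/def2-SVP in the gas phase.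

Do N9-C8 and N2-C6 change together or one after the other? Along the path N2-C6 and N9-C8 change together. The path runs in one stage. Each new bond also has its own midpoint: N9-C8 is half changed at 59% of the stretch of the path in which the bonds change, and N2-C6 is half changed at 58% of that stretch.

Which of the two has come further at the transition state? N2-C6 and N9-C8 are about equally far along at the transition state.

How far along their change do the two forming bonds stand at that point? At the transition state the two forming bonds stand, on average, at 40% of their change in bond order; under 40% counts as early and over 60% as late, so it is central; the per cent of the stretch measures something else, the place on the way.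

At 50% of the stretch of the path in which the bonds change, the path is not yet at its end: the energy there lies 33.3 kcal/mol above the minimum at the product end of the path. The calculation finds a reaction energy that comes to -15.1 kcal/mol between the minima at the two ends of the path, in electronic energy at B3LYP-D3(BJ)/def2-SVP in the gas phase.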